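I keep seeing different barriers quoted for one step; which number is the barrier?

Start with the bonds in `C1CC([NH2+:6][BH3-:8])C1.C1CC1[N:2]=[CH2:1]>>C1CC([NH:6][BH2:8])C1.C1CC1[NH:2][CH3:1]`: H6-N2 and H8-C1 form, H6-N6 and B8-H8 break. Read the structures closely. N6 holds H6 and is bound to B8, and B8 holds H8. In the other molecule N2 is double-bonded to C1, and C1-N2 drops to a single bond. One partner carries a four-membered ring, the other a three-membered ring. As drawn, from left to right, this step is a transfer of two hydrogens from an amine borane to an imine.

Two questions stand open. How high does the saddle point between these two ends lie? And how many answers does that question have, once we ask which kind of energy we mean and where we start counting?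

We need a convention before any figure: unless the sentence names something else, read every energy as electronic energy at ωB97M-V/def2-TZVP on geometries from B3LYP-D3(BJ)/def2-SVP in the gas phase and every barrier as measured from the separated molecules. Under that convention the step has a 15.6 kcal/mol barrier at ωB97M-V/def2-TZVP//B3LYP-D3(BJ)/def2-SVP in the gas phase, in electronic energy, above the separated molecules.

Now walk through the kinds of energy one at a time, keeping the same saddle point and the same zero. Zero-point energy comes in now, and the saddle point stands at a 14.0 kcal/mol barrier at ωB97M-V/def2-TZVP//B3LYP-D3(BJ)/def2-SVP in the gas phase, in electronic energy with zero-point energy, above the separated molecules. The enthalpy of activation is the enthalpy difference between the transition state and the reactants, which is the electronic energy plus the zero-point energy, the thermal energy and the pressure-volume term. For this step that quantity comes to a 13.3 kcal/mol barrier at ωB97M-V/def2-TZVP//B3LYP-D3(BJ)/def2-SVP in the gas phase, in enthalpy, above the separated molecules. Free energy is the next kind, and here the step carries a 26.4 kcal/mol barrier at ωB97M-V/def2-TZVP//B3LYP-D3(BJ)/def2-SVP in the gas phase, in free energy (harmonic, 1 atm), above the separated molecules. The treatment of the low modes is a further choice, which gives a 27.3 kcal/mol barrier at ωB97M-V/def2-TZVP//B3LYP-D3(BJ)/def2-SVP in the gas phase, in free energy (low modes after Grimme, 1 atm), above the separated molecules. The standard state closes our walk, and it brings a 24.5 kcal/mol barrier at ωB97M-V/def2-TZVP//B3LYP-D3(BJ)/def2-SVP in the gas phase, in free energy (harmonic, 1 M), above the separated molecules alongside a 25.4 kcal/mol barrier at ωB97M-V/def2-TZVP//B3LYP-D3(BJ)/def2-SVP in the gas phase, in free energy (low modes after Grimme, 1 M), above the separated molecules.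

All of those count from the separated molecules. Where else can a count begin? A second starting point gives the step a 22.4 kcal/mol barrier at ωB97M-V/def2-TZVP//B3LYP-D3(BJ)/def2-SVP in the gas phase, in electronic energy, above the complex of the two partners. The free-energy count from it gives a 22.7 kcal/mol barrier at ωB97M-V/def2-TZVP//B3LYP-D3(BJ)/def2-SVP in the gas phase, in free energy (harmonic, 1 atm), above the complex of the two partners. How far apart do the two zeros lie? Counted from the complex of the two partners the barrier in electronic energy at B3LYP-D3(BJ)/def2-SVP in the gas phase is 9.8 kcal/mol higher than counted from the separated molecules. Keep basis-set superposition in mind: with a double-zeta basis, partners that sit close use each other's basis functions, so the complex and the saddle point both come out a few kcal/mol too low relative to the separated molecules.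

Where does the step lead? The path ends with a -21.2 kcal/mol reaction energy at B3LYP-D3(BJ)/def2-SVP in the gas phase, in electronic energy, between the minima at the two ends of the path. The same path carries a -22.5 kcal/mol reaction energy at ωB97M-V/def2-TZVP//B3LYP-D3(BJ)/def2-SVP in the gas phase, in electronic energy, between the minima at the two ends of the path.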